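`O=C1CC[N+:3](=[CH2:5])[N-:4]1.COC[C:7]#[CH:9]`

What happens to this reaction when the methoxymethyl group on the alkyne is replaced by a hydroxymethyl group?

Start with what stays put. Both reactions use one ring partner, `O=C1CC[N+:3](=[CH2:5])[N-:4]1`. It has five ring atoms: N3 carries a positive formal charge and a double bond out to the methylene carbon C5, and N4, next to the carbonyl carbon, carries a negative formal charge. Both alkynes have a hydrogen on C9 and a carbon substituent on C7. The bond changes are shared as well, and the methoxymethyl member shows them as drawn: `O=C1CC[N+:3](=[CH2:5])[N-:4]1.COC[C:7]#[CH:9]>>COC[C:7]1=[CH:9][CH2:5][N:3]2CCC(=O)[N:4]21`. C5-C9 forms, N4-C7 forms, C5-N3 drops to a single bond, and C7-C9 drops from a triple to a double bond. The product, `COCC1=CCN2CCC(=O)N12`, carries two five-membered rings that share a nitrogen-nitrogen bond. The hydroxymethyl member ends in `O=C1CCN2CC=C(CO)N12`, with that skeleton too.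

Now the difference. The alkyne is `[CH:9]#[C:7]COC` in the methoxymethyl member and `[CH:9]#[C:7]CO` in the hydroxymethyl member. The varied group stands on C7, an atom that gains a bond in this step. Inside that group, C7 carries a methylene carbon, that carbon carries an oxygen, and the oxygen ends in a methyl group in one member and a hydrogen in the other.

That leaves several things to ask. Does the barrier move? Does N4-C7, the new bond on the carbon carrying the group, look different at the transition state? Does C5-C9, at the other alkyne carbon? And where does each reaction end?

Here the level is ωB97M-V/def2-TZVP//B3LYP-D3(BJ)/def2-SVP in the gas phase, energies are told in electronic energy and a barrier is measured from the separated molecules, save where something else is named. On the barrier itself, going from the methoxymethyl member to the hydroxymethyl member lowers the barrier in electronic energy above the separated molecules at ωB97M-V/def2-TZVP//B3LYP-D3(BJ)/def2-SVP in the gas phase by 3.8 kcal/mol, from 7.5 kcal/mol to 3.7 kcal/mol.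

Next come the transition states of the two members. The bond orders are of Wiberg's kind, in the IAO basis and the charges are IAO charges, at B3LYP-D3(BJ)/def2-SVP. As for the position on the path, the transition state is early in both members. Take N4-C7 in each structure, then C5-C9, then the charges on C5, N4, C9 and C7. Set side by side, the two members are about the same in the C5-C9 distance, the N4-C7 distance, the charge on C5, the charge on N4, the charge on C9 and the charge on C7, all at the transition state.

Now the end of the step, with both products relaxed. The reaction energy in electronic energy between the separate, relaxed molecules of the two sides at ωB97M-V/def2-TZVP//B3LYP-D3(BJ)/def2-SVP in the gas phase for the hydroxymethyl member, -65.5 kcal/mol, is lower than that for the methoxymethyl member, -60.5 kcal/mol.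

The method that optimised the structures has a pair of barriers of its own: the barrier in electronic energy above the separated molecules at B3LYP-D3(BJ)/def2-SVP in the gas phase for the methoxymethyl member, 2.7 kcal/mol, is higher than that for the hydroxymethyl member, -2.4 kcal/mol.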